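The ring of atoms in which the bonds change is that of the reactant in `O=[S@:8]1[CH2:1][CH:6]=[CH:5][C@@H:3](C(F)(F)F)[O:2]1>>O=[S:8]=[O:2].FC(F)(F)/[CH:3]=[CH:5]/[CH:6]=[CH2:1]`. As drawn, from left to right, this step is a retro-hetero-Diels-Alder loss of sulfur dioxide from a sultine to a diene. The reactant is a six-membered ring, read round as S8, C1, C6, C5, C3 and O2. S8 is a stereocentre that bears an exocyclic oxygen beside its ring bonds to C1 and O2. C1 is a methylene carbon, C6 and C5 share the ring's double bond, and C3, also a stereocentre, carries the trifluoromethyl group and one hydrogen beside its bond to O2. Two bonds break, C1-S8 and C3-O2. C6-C5 drops to a single bond, while C1-C6 and C5-C3 each rise to a double bond. O2-S8 also rises to a double bond. The products are sulfur dioxide, in which S8 bears O2 and the exocyclic oxygen, and an open-chain diene with C1 as its methylene end and the trifluoromethyl group on C3, drawn trans across C5-C3. At the saddle point the reacting atoms form a ring of six atoms, and its shape is endo. Measured from the reactant at its lowest located minimum, the two barriers share one level, B3LYP-D3(BJ)/def2-SVP in the gas phase, which also gave geometries and harmonic frequencies; in this class one molecule passes through the saddle point. Zero-point energy is what a molecule's vibrations keep at absolute zero; a barrier takes in its change from starting point to saddle point. For this step the calculation gives 21.4 kcal/mol in electronic energy and 19.6 kcal/mol with zero-point energy: its correction is -1.8 kcal/mol. In the 324 steps counted for this class the median correction is -1.7 kcal/mol, four in five from -1.9 kcal/mol to -1.5 kcal/mol; this step's correction lies inside that range. An estimate for a further step of the class: its electronic barrier with 1.7 kcal/mol taken off, give or take 0.2 kcal/mol; at least four counted steps in five bear that out. Here: 19.7 kcal/mol with the median correction, 19.6 kcal/mol by the calculation: 0.1 kcal/mol apart, inside the margin.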